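`CC[C:4](=[O:1])/[CH:3]=[C:5](/C)[O:6][C:9](=O)c1ccc(Br)cc1`

Two different alkyl groups mark the ends of the reacting chain, an ethyl group on the carbonyl carbon C4 and a methyl group on the enol carbon C5, and between them stands C3, which carries one hydrogen: `CC[C:4](=[O:1])/[CH:3]=[C:5](/C)[O:6][C:9](=O)c1ccc(Br)cc1>>CC/[C:4]([O:1][C:9](=O)c1ccc(Br)cc1)=[CH:3]/[C:5](C)=[O:6]`. As drawn, from left to right, this step is a 1,5-shift of an acyl group between the two oxygens of an enol ester of a 1,3-dicarbonyl compound. In the reactant C4 is a ketone carbon: it holds O1 by a double bond, and its other two neighbours are the ethyl group and C3. C3 is joined to C5 by a double bond. C5 bears the methyl group and O6, and O6 is the single-bonded oxygen of an ester whose carbonyl carbon is C9. C9 bears a doubly bonded oxygen of its own and a benzene ring, and that ring carries a bromine atom at the position opposite C9. The five atoms O1, C4, C3, C5 and O6 form an open chain with an oxygen at each end, and C9 stands on one of those ends. The reacting atoms carry no formal charge as drawn. At C9, O6-C9 breaks and O1-C9 forms. Four other bonds change their order along the chain: O1-C4 drops to a single bond, C4-C3 rises to a double bond, C3-C5 drops to a single bond, and C5-O6 rises to a double bond. No hydrogen changes its place. In the product, `CC/[C:4](=[CH:3]/[C:5](C)=[O:6])[O:1][C:9](=O)c1ccc(Br)cc1`, C4 is the enol carbon, bearing the ethyl group and the ester oxygen O1, and C5 is a ketone carbon bearing the methyl group and O6.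
Barriers from the reactant at its lowest located minimum, in electronic energy, in the gas phase, on geometries optimised at B3LYP-D3(BJ)/def2-SVP. This step's barrier reads 15.3 kcal/mol at B3LYP-D3(BJ)/def2-SVP and 16.0 kcal/mol at ωB97M-V/def2-TZVP, a move by +0.7 kcal/mol. For that change the class's median is +1.8 kcal/mol over 160 steps computed alike; eight of ten lie between +1.0 kcal/mol and +2.9 kcal/mol; this step lies under the lower end of that span. For a next step of this class computed alike: add the class's median to the barrier at B3LYP-D3(BJ)/def2-SVP and allow for 1.1 kcal/mol: so near the sum came to the barrier at ωB97M-V/def2-TZVP in eight of ten or more of these steps. Tried on this step: 17.1 kcal/mol expected, 16.0 kcal/mol found at ωB97M-V/def2-TZVP: off by 1.1 kcal/mol, inside the allowance.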